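Let us start with what the forecaster could see: the structures, the bonds that change, the level and the medium. The energies and geometries of the calculation it could not see. So we put the same thing on the board: `CC(C[C:5](C)([NH2:2])[CH3:9])[CH:3]=[CH2:6]>>[H]/[N:2]=[C:5](\C)CC(C)[CH:3]([CH3:6])[CH3:9]`.

Read the left side slowly. The quaternary carbon C5 carries N2, the methyl carbon C9, a second methyl group and a methylene. That methylene leads to a carbon that bears a methyl group and the terminal alkene of C3 and C6. Now read across the arrow. C6-H2 forms and C9-C3 forms, while N2-H2 breaks and C5-C9 breaks. C5-N2 rises to a double bond and C3-C6 drops to a single bond. Going round N2, H2, C6, C3, C9 and C5, the reacting atoms form a ring of six atoms at the transition state.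

The forecaster reasoned that a methyl carbon would do, at one end of this ring, the job a hydrogen would normally do. It reasoned that the methyl would have to pass through a nearly planar, five-coordinate arrangement with partial bonds on both sides. The forecaster expected that passage to cost far more than a hydrogen shift. It also judged that trading an amine and an alkene for an imine and an alkane would leave the two ends of the path close in energy, so that the transition state would sit midway between them. The forecaster pictured the methyl about equidistant from C5 and C3. Each partial bond would be stretched well beyond a normal single bond. The forecaster expected N2-H2 to be moderately stretched, since a light atom should move easily.

Now we go to the calculation, with one convention on the board: what follows is electronic energy at B3LYP-D3(BJ)/def2-SVP in the gas phase wherever nothing else is named, with each barrier counted from the minimum at the reactant end of the path. For the height of the pass, the calculation arrives at a barrier of 79.5 kcal/mol in electronic energy above the minimum at the reactant end of the path at B3LYP-D3(BJ)/def2-SVP in the gas phase. The blind forecast of 58.0 kcal/mol for the barrier in electronic energy above the minimum at the reactant end of the path at B3LYP-D3(BJ)/def2-SVP in the gas phase lies 21.5 kcal/mol under the calculated value.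

Next, the geometry of the saddle point. The new carbon-carbon bond ends up with a C9-C3 distance of 1.53 Å at the product end of the path, and the optimised saddle point has a C9-C3 distance of 2.12 Å at the transition state. The forecast of 2.15 Å for C9-C3 is 0.03 Å longer than the calculated value and counts as a hit.

On the nitrogen side we start from an N2-H2 distance of 1.02 Å at the reactant end of the path, and the saddle point has an N2-H2 distance of 1.08 Å at the transition state. The forecast of 1.35 Å for N2-H2 is 0.27 Å longer than the calculated value.

Two distances remain on the board. The hydrogen's new partner ends with a C6-H2 distance of 1.10 Å at the product end of the path, and at the saddle point we write a C6-H2 distance of 1.78 Å at the transition state. The bond to the departing methyl starts with a C5-C9 distance of 1.54 Å at the reactant end of the path and stands, at the saddle point, with a C5-C9 distance of 2.45 Å at the transition state. So the methyl sits closer to C3 than to C5, not about equidistant as the forecaster pictured.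

Before we ask how far each bond has come, a word on the measure: bond orders are Wiberg bond orders in the IAO basis and charges are IAO charges. For the two bonds that stay in place, we note C5-N2 with a bond order of 1.41 at the transition state and C3-C6 with a bond order of 1.46. At the nitrogen we set side by side -0.56 e on N2 at the reactant end of the path and -0.40 e on N2 at the transition state. At the terminal alkene carbon the pair is -0.30 e on C6 at the reactant end of the path and -0.48 e on C6 at the transition state.

So, how far has each bond come? C5-C9 has made 70% of its change in bond order, and C9-C3 has made 49% of its change in bond order. On the hydrogen's side, N2-H2 has made 20% of its change in bond order, and C6-H2 has made 16% of its change in bond order. Along the path the bonds change in one stage. On average the four forming and breaking bonds stand at 39% of their change in bond order at the transition state. The blind forecast that the transition state would be central does not hold: this is an early transition state. With the geometries unchanged, a better level, ωB97M-V/def2-TZVP, gives this step a barrier of 89.2 kcal/mol.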